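Look at the ring on the left of `C[C@@H:4]1[CH:5]=[C:2](C2CC2)[CH2:7][N:9]=[N:1]1>>C/[CH:4]=[CH:5]\[C:2](C1CC1)=[CH2:7].[N:9]#[N:1]` and go round it group by group. A methyl group sits on C4, right next to N1. A cyclopropyl group sits on C2, and C7, next to N9, is a plain methylene. The ring is six-membered, with a double bond between N9 and N1 and another between C5 and C2.

The step drawn here, read from left to right, is a retro-Diels-Alder loss of dinitrogen from a 3,6-dihydropyridazine to a diene.

Which bonds have to change? Reading across the arrow, two bonds break, C4-N1 and C7-N9. C4-C5 rises to a double bond, and so does C2-C7. C5-C2 drops to a single bond, and N9-N1 rises to a triple bond.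

Where do the structures come from? The saddle point and the minima on both sides were optimised at B3LYP-D3(BJ)/def2-SVP in the gas phase, and every other level you meet here is a single point on those geometries. Three questions are open. How high is the barrier at each level? What reaction energy does each level give? And how far does each single point stand from the level of the geometry?

You need a convention before any energy. Unless something else is named, an energy here is an electronic energy at B3LYP-D3(BJ)/def2-SVP in the gas phase, and a barrier is counted from the reactant at its lowest located minimum. So what does it cost to reach the saddle point? The calculation arrives at a barrier in electronic energy above the reactant at its lowest located minimum at B3LYP-D3(BJ)/def2-SVP in the gas phase that comes to 14.3 kcal/mol. Now leave the structures alone and change the level. The first single point yields a barrier in electronic energy above the reactant at its lowest located minimum at M06-2X/6-31G(d)//B3LYP-D3(BJ)/def2-SVP in the gas phase that comes to 17.5 kcal/mol. On the same structures, the second brings a barrier in electronic energy above the reactant at its lowest located minimum at M06-2X/def2-TZVP//B3LYP-D3(BJ)/def2-SVP in the gas phase that comes to 17.1 kcal/mol. The third delivers a barrier in electronic energy above the reactant at its lowest located minimum at PBE0-D3(BJ)/def2-TZVP//B3LYP-D3(BJ)/def2-SVP in the gas phase that comes to 17.6 kcal/mol.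

What about the two sides of the arrow? Take the separate molecules: the ring on one side, the diene and the nitrogen molecule on the other. For the whole step the calculation finds a -27.6 kcal/mol reaction energy in electronic energy between the separate, relaxed molecules of the two sides at B3LYP-D3(BJ)/def2-SVP in the gas phase. The first single point yields a -27.2 kcal/mol reaction energy in electronic energy between the separate, relaxed molecules of the two sides at M06-2X/6-31G(d)//B3LYP-D3(BJ)/def2-SVP in the gas phase. The second brings a -33.0 kcal/mol reaction energy in electronic energy between the separate, relaxed molecules of the two sides at M06-2X/def2-TZVP//B3LYP-D3(BJ)/def2-SVP in the gas phase. The third delivers a -23.8 kcal/mol reaction energy in electronic energy between the separate, relaxed molecules of the two sides at PBE0-D3(BJ)/def2-TZVP//B3LYP-D3(BJ)/def2-SVP in the gas phase.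

Now back to the barrier, and keep the same order of levels. Set against B3LYP-D3(BJ)/def2-SVP, M06-2X/6-31G(d)//B3LYP-D3(BJ)/def2-SVP raises the barrier, counted from the reactant at its lowest located minimum, by 3.2 kcal/mol, both in electronic energy in the gas phase. Next, set against B3LYP-D3(BJ)/def2-SVP, M06-2X/def2-TZVP//B3LYP-D3(BJ)/def2-SVP raises the barrier, counted from the reactant at its lowest located minimum, by 2.8 kcal/mol, both in electronic energy in the gas phase. And for the third single point, set against B3LYP-D3(BJ)/def2-SVP, PBE0-D3(BJ)/def2-TZVP//B3LYP-D3(BJ)/def2-SVP raises the barrier, counted from the reactant at its lowest located minimum, by 3.3 kcal/mol, both in electronic energy in the gas phase.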